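Four bonds have to be made or broken in the reaction `[BH3-:9][NH3+:1].N#Cc1cccc([C:8](C(F)(F)F)=[O:5])c1>>[BH2:9][NH2:1].N#Cc1cccc([C@@H:8](C(F)(F)F)[OH:5])c1`: H1-O5 and H9-C8 form, while H1-N1 and B9-H9 break. The step drawn here, read from left to right, is a transfer of two hydrogens from an amine borane to a carbonyl group. The amine borane `[BH3-:9][NH3+:1]` supplies both hydrogens. Its boron atom B9 and its nitrogen atom N1 are joined directly, and the drawing puts a formal negative charge on B9 and a formal positive charge on N1. Each of these two atoms carries three hydrogens: H9 is one of those on B9, and H1 is one of those on N1. The other reactant, `N#Cc1cccc([C:8](=[O:5])C(F)(F)F)c1`, is a ketone. Its carbonyl carbon C8 has three neighbours: the oxygen O5, a trifluoromethyl group and a benzene ring. That six-membered ring bears a cyano group in the meta position relative to the ring carbon attached to C8. O5 is bonded to C8 alone.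

The two hydrogens travel to different atoms of the carbonyl group. H1 leaves nitrogen and ends on oxygen, so a hydroxyl group arises at O5. H9 leaves boron and ends on carbon, so C8 acquires a fourth neighbour. C8-O5 drops to a single bond. In the product `N#Cc1cccc([C@H:8]([OH:5])C(F)(F)F)c1`, a secondary alcohol, C8 holds the former H9, O5, the trifluoromethyl group and the aryl ring, and it is drawn as a stereocentre of one configuration. The other product, `[BH2:9][NH2:1]`, keeps B9 and N1 joined, each now with two hydrogens, and the drawing shows neither atom with a formal charge. B9-N1 is a single line on both sides of the reaction. Each of B9 and N1 gives up one hydrogen and takes up no new atom. The cyano group, the benzene ring and the trifluoromethyl group are drawn alike on both sides. The bonds to follow along the path are therefore H1-O5, H9-C8, H1-N1 and B9-H9. At B3LYP-D3(BJ)/def2-SVP in the gas phase: electronic energies, counted from the complex of the two partners; a bond's progress is the share made of its change in Wiberg bond order between the path's two ends. This step's barrier is 6.0 kcal/mol and its reaction energy -22.3 kcal/mol. At the saddle point H1-O5 measures 1.46 Å (bond order 0.23), H9-C8 measures 1.43 Å (bond order 0.38), H1-N1 measures 1.11 Å (bond order 0.67) and B9-H9 measures 1.35 Å (bond order 0.54). On the mean the four forming and breaking bonds have come 33% of their way at the saddle point; the 97 steps of its class computed alike show a median of 38%, eight of ten between 35% and 41%: this step lies under the lower end of that span. These steps split at their median reaction energy, -15.3 kcal/mol: the more downhill half has its saddle points at a median of 38%, the other half at 39%: within a point of each other: in this class the two halves do not part; this step is of the more downhill half. Beside two other classes computed alike, from the most downhill on, each with its median reaction energy and the median of how far the bonds have come at its saddle points: a 1,3-dipolar cycloaddition of a diazo compound to an alkyne, 233 steps: -44.0 kcal/mol, 27%; this step's class, 97 steps: -15.3 kcal/mol, 38%; an electrocyclic ring opening of a cyclobutenone to a vinylketene, 632 steps: -1.5 kcal/mol, 59%. A next step of this step's class has 3 points to allow for around the class's median: eight of ten or more of its steps keep within that.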